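A forecaster working blind could see the structures, the bonds that change, the level and the medium, but it could see no energy, length or bond order of the calculation. The step as drawn is `CNC(=O)[C@H:4]([CH:1]=[CH2:3])[O:7][C:2](N(C)C)=[CH2:5]>>CNC(=O)/[CH:4]=[CH:1]/[CH2:3][CH2:5][C:2](N(C)C)=[O:7]`. The step drawn here, read from left to right, is a Claisen-type [3,3]-sigmatropic rearrangement of an allyl vinyl or allyl aryl ether, sulfide or amine.

The structures can be read directly. In the reactant, C4 carries the methylamide group, the vinyl unit made of C1 and C3, and the ether oxygen O7. From O7 the chain goes on to C2, which bears a dimethylamino group and is doubly bonded to the methylene end C5. The other methylene end is C3. Between these two ends C5-C3 forms, and O7-C4 breaks. In the same step C2-O7 rises to a double bond and C4-C1 rises to a double bond, while C5-C2 drops to a single bond and C1-C3 drops to a single bond. The product is an open chain with a dimethylamide group at C2 and, at the far end, the methylamide group on the new double bond between C4 and C1.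

The forecaster reasoned that the dimethylamino group on C2 should be the main accelerating element. The forecaster thought the oxygen end would take on amide-like character as the bond at C4 stretched, and that the nitrogen lone pair would delocalize into the developing carbonyl. The forecaster argued that this should stabilize the breaking side strongly. The forecaster concluded that the barrier should lie well below that of the parent rearrangement. The forecaster expected a transition state looser on the oxygen side than in a plain allyl vinyl ether, and it expected the C5-C3 distance to remain long. The forecaster guessed one figure for the barrier and one distance each for C5-C3 and O7-C4. The forecaster argued that one bond should have come a good way toward breaking, while the other should only be starting to form. The forecaster judged that the overall geometry would still recall the reactant. The forecaster concluded that the transition state should be central.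

The calculation now takes over. For the energies, what follows is electronic energy at B3LYP-D3(BJ)/def2-TZVP on geometries from B3LYP-D3(BJ)/def2-SVP in the gas phase wherever nothing else is named, with each barrier counted from the reactant at its lowest located minimum. At the transition state the six reacting atoms C5, C2, O7, C4, C1 and C3 form a ring in the chair shape, lying roughly as in the chair form of cyclohexane and not as in its boat form. The optimised structure has a single imaginary frequency of 436i cm-1, and the path has a single stage. In the calculation the climb to this structure is a barrier of 17.9 kcal/mol in electronic energy above the reactant at its lowest located minimum at B3LYP-D3(BJ)/def2-TZVP//B3LYP-D3(BJ)/def2-SVP in the gas phase. The blind forecast of 24.0 kcal/mol for the barrier in electronic energy above the reactant at its lowest located minimum at B3LYP-D3(BJ)/def2-TZVP//B3LYP-D3(BJ)/def2-SVP in the gas phase came out 6.1 kcal/mol too high. For the step as a whole the calculation has a reaction energy in electronic energy between the separate, relaxed molecules of the two sides at B3LYP-D3(BJ)/def2-TZVP//B3LYP-D3(BJ)/def2-SVP in the gas phase that comes to -35.0 kcal/mol.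

Distances are the next question. The new bond appears as C5-C3 at 1.55 Å at the product end of the path and as C5-C3 at 2.49 Å at the transition state. The forecast of 2.35 Å for C5-C3 came out 0.14 Å too short, which counts as a hit. The bond that breaks is found as O7-C4 at 1.44 Å at the reactant end of the path and as O7-C4 at 1.88 Å at the transition state. The forecast of 2.05 Å for O7-C4 came out 0.17 Å too long.

The electronic picture comes from two further quantities, and the bond orders are of Wiberg's kind, in the IAO basis and the charges are IAO charges, at B3LYP-D3(BJ)/def2-SVP. The oxygen of the breaking bond appears as O7 with a charge of -0.38 e at the reactant end of the path and as O7 with a charge of -0.47 e at the transition state. The carbon of that bond appears as C4 with a charge of 0.04 e at the reactant end of the path and as C4 with a charge of -0.01 e at the transition state. One methylene end of the new bond appears as C5 with a charge of -0.42 e at the reactant end of the path and as C5 with a charge of -0.38 e at the transition state. The other appears as C3 with a charge of -0.27 e at the reactant end of the path and as C3 with a charge of -0.22 e at the transition state.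

How far has each bond come? The optimised structure carries C5-C3 with a bond order of 0.26 and O7-C4 with a bond order of 0.46. On the side of the new double bonds it has C2-O7 with a bond order of 1.25 and C4-C1 with a bond order of 1.29. The remaining two bonds stand as C5-C2 with a bond order of 1.46 and C1-C3 with a bond order of 1.62. As for the motion across the barrier, C5-C3 makes up 38% of the stretching of the two forming and breaking bonds in the imaginary mode, and O7-C4 makes up 62% of the stretching of the two forming and breaking bonds in the imaginary mode. Measured between the two ends of the path, C5-C3 has made 26% of its change in bond order at the transition state, and O7-C4 has made 49% of its change in bond order. The two forming and breaking bonds have made 38% of their change in bond order on average. The pair shows a synchronicity of 0.70 at the transition state. The blind forecast that the transition state would be central does not hold: this is an early transition state.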